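The ring of atoms in which the bonds change is assembled from the two molecules of `C=CC[N+:8](=[CH2:2])[O-:7].CC(C)[C:9]#[CH:3]>>C=CC[N:8]1[CH2:2][C:9](C(C)C)=[CH:3][O:7]1`: at the saddle point it holds five atoms, C2, N8, O7, C3 and C9. As drawn, from left to right, this step is a 1,3-dipolar cycloaddition of a nitrone to an alkyne. The nitrone `C=CC[N+:8](=[CH2:2])[O-:7]` brings three of these atoms. N8 carries the formal positive charge and O7 the formal negative charge; N8 is joined to O7 by a single bond and to C2 by a double bond. C2 is a methylene end with two hydrogens. The third substituent on N8 is an allyl group, whose carbon-carbon double bond is drawn unchanged on both sides of the arrow. The alkyne `[CH:3]#[C:9]C(C)C` brings the other two atoms, C9 and C3, joined by a triple bond. C9 bears an isopropyl group. C3 is the terminal carbon and bears one hydrogen. The labels pair the ends of the two molecules: C2 goes with C9, the carbon with the isopropyl group, and O7 goes with C3, the carbon with the hydrogen. Two bonds form, C2-C9 and O7-C3. In the same step C2-N8 drops to a single bond and C9-C3 drops to a double bond. N8-O7 is a single bond in both drawings. The product `C=CC[N:8]1[CH2:2][C:9](C(C)C)=[CH:3][O:7]1` holds a new ring of five atoms with no formal charge on N8 or O7: C9 now bears C2, the isopropyl group and a double bond to C3, and C3 bears O7 and its hydrogen. Counted from the separated molecules; in this class two molecules meet at the saddle point; all at B3LYP-D3(BJ)/def2-SVP in the gas phase, the geometries and harmonic frequencies too. Added here is the change in zero-point energy, the energy that a molecule's vibrations keep even at absolute zero. In electronic energy 9.2 kcal/mol, with zero-point energy 10.5 kcal/mol: this reaction's correction comes to +1.3 kcal/mol. Four in five of 203 counted reactions of the class show a correction from +0.8 kcal/mol to +1.4 kcal/mol, median +1.1 kcal/mol. For a further reaction of the class: its electronic barrier plus 1.1 kcal/mol, margin 0.3 kcal/mol: enough in at least four of five counted reactions. Here: 9.2 kcal/mol plus 1.1 kcal/mol makes 10.3 kcal/mol, against 10.5 kcal/mol computed: 0.2 kcal/mol apart, inside the margin.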